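Here is the step you asked about, the one that turns the ketone into an alcohol: `O=C([NH2:5])c1cc([C:2](CBr)=[O:6])cn1C/C=C/c1ccccc1.[IrH+:4]<-1<-2<-3<-4<-5([N:3](CC[NH2:7]5)S(=O)(C)=[O:1])<-[c-]5(C)[c]1([c]2([c]4([c]35C)C)C)C>>O=C([NH2:5])c1cc([C@H:2](CBr)[OH:6])cn1C/C=C/c1ccccc1.[Ir+:4]<-1<-2<-3<-45(<-[c]6([c]4([c]3(C)[c]2([c-]16C)C)C)C)[NH:7]CC[N:3]5S(C)(=O)=[O:1]`. Start at the phenyl end of the organic molecule. A cinnamyl chain runs from that ring to the ring nitrogen of a pyrrole. The pyrrole carries a primary amide, whose nitrogen holds H5, and a bromomethyl ketone, with C2 as the carbonyl carbon and O6 as its oxygen. Now cross to the other molecule and begin at its sulfonyl group, which holds a methyl and the oxygen O1. The sulfur sits on N3, a two-carbon bridge runs from N3 to N7, and N7 carries H7. Both nitrogens sit on Ir4, and Ir4 also holds H4.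

What happens here is the reduction of a carbonyl group by an iridium hydride and the amine bound beside it. At the start Ir4 bears pentamethylcyclopentadienyl and a mesylated ethylenediamine. The source of both energies and geometries is OrbMol v2 (a neural network potential). The whole is neutral, as the charges drawn on the metal and on its ring cancel. As the drawing has it, C2-H4 and O6-H7 form while Ir4-H4 and N7-H7 break. On the product side, C2 is an alcohol carbon with a defined configuration.

The drawing leaves several questions open. Do the partners drift apart along the way? At the start and at the end the two drawn molecules make up one complex. How far has H4 travelled, and where does it end up? In the first minimum Ir4-H4 is 1.59 Å, at the saddle point 1.94 Å, while C2-H4 is 1.22 Å at the saddle point and 1.09 Å in the second minimum. What about the other hydrogen? In the first minimum N7-H7 is 1.02 Å, at the saddle point 1.15 Å, and O6-H7 is 0.98 Å in the second minimum. Do the two hydrogens travel in step? The hydride still bridges metal and carbon at the transition state, nearer to carbon, while the proton is on the move. What angle does H4 make between the metal and the carbon? At the transition state the angle Ir4-H4-C2 comes to 152°. What becomes of the link between carbon and oxygen? At the transition state O6-C2 stands at 1.32 Å; it is 1.22 Å in the first minimum and 1.41 Å in the second minimum. How do the nitrogens on the metal respond? In the first minimum Ir4-N7 is 2.15 Å, at the saddle point 2.10 Å, in the second minimum 1.99 Å. Ir4-N3 stands at 2.08 Å in the transition state, against 2.13 Å in the first minimum and 2.01 Å in the second minimum. Does H5 keep its contact with the sulfonyl oxygen? The contact H5···O1 stays at 2.1 Å throughout.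

OrbMol v2 approximates ωB97M-V/def2-TZVPD, and a small network taught at that level on similar steps corrected its electronic energies. The saddle-point length of O6-H7 is left out, as the method fixes it less well. Counting starts at the starting form, in gas-phase electronic energy. The step needs a climb of 22.9 kcal/mol to the saddle point. A single arrangement and conformer of the partners was followed, and a lower one is not ruled out. The second minimum sits 6.4 kcal/mol above the first. The electronic energies hold no zero-point energy, while a hydrogen moves in this step. Only this one step of the cycle was calculated.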